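What the forecaster had to go on was a drawing of the reaction, `C[C:8]#[CH:2].C[C:1](=O)[CH:9](C)C>>C/[C:8](=[CH:2]/[CH:9](C)C)[C:1](C)=O`, with the bonds that change marked on it, the level and the medium. Every number of the calculation was hidden from it. Partner A is `C[C:1](=O)[CH:9](C)C`, which bears C1 and C9, and partner B is `[CH:2]#[C:8]C`, which bears C2 and C8. Read the drawing as a chemist would. The ketone has a carbonyl carbon C1 that carries a methyl group, the oxygen and the isopropyl carbon C9. The alkyne has a methyl group on C8 and a hydrogen on C2. In the product the acetyl group sits on C8 and the isopropyl group sits on C2, at the two ends of a new double bond. So C9-C1 breaks, C1-C8 forms and C9-C2 forms: two bonds form, one breaks, and C8-C2, a triple bond in the alkyne, is a double bond in the product. The reacting atoms C1, C9, C2 and C8 make a ring of four atoms at the transition state.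

The forecaster reasoned that this is an uncatalysed four-center exchange between a sigma bond and a pi bond. It thought that such a step should be costly. It argued that the carbon-carbon sigma bond of the ketone would have to be largely broken before either new bond is well formed. The forecaster judged that the barrier would be typical of an uncatalysed insertion into such a bond. It expected C9-C1 to be stretched clearly beyond a normal single bond at the transition state. It expected C9-C2 to be longer still, with the migrating carbon partway between its origin and its destination. The forecaster assumed that bond breaking and bond making would have come comparably far. It concluded that the transition state would stand in the middle of the path.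

The calculation locates a saddle point with a single imaginary frequency of 778i cm-1. Start with the bond that has to go. The ketone has a C9-C1 distance of 1.53 Å at the reactant end of the path. Along the path comes a C9-C1 distance of 2.01 Å at the transition state. The forecast of 2.05 Å for C9-C1 came out 0.04 Å too long, which counts as a hit. Now the new bond on the other side of the migrating carbon. The calculation has a C9-C2 distance of 2.33 Å. As for this contact, the forecast of 2.25 Å for C9-C2 came out 0.08 Å too short, which counts as a hit. The product holds a C9-C2 distance of 1.52 Å at the product end of the path. The acyl carbon's new bond to the alkyne comes next. C9-C2 at the transition state, 2.33 Å, is longer than C1-C8, 1.67 Å, and C1-C8 at the transition state, 1.67 Å, is shorter than C9-C1, 2.01 Å. The finished structure has a C1-C8 distance of 1.50 Å at the product end of the path.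

From shape to cost. The level is M06-2X/def2-TZVP//B3LYP-D3(BJ)/def2-SVP in the gas phase and the energies are given in electronic energy, unless something else is named; a barrier is counted from the complex of the two partners. The overall balance of the step is a reaction energy of -26.9 kcal/mol in electronic energy between the minima at the two ends of the path at M06-2X/def2-TZVP//B3LYP-D3(BJ)/def2-SVP in the gas phase. The climb to the transition state is the number a synthetic chemist looks at first. On the geometries optimised at B3LYP-D3(BJ)/def2-SVP, the saddle point's and those of the minima on both sides, the barrier in electronic energy above the complex of the two partners in the gas phase comes to 77.1 kcal/mol at B3LYP-D3(BJ)/def2-SVP, 80.7 kcal/mol at ωB97M-V/def2-TZVP and 80.3 kcal/mol at M06-2X/def2-TZVP. The blind forecast of 58.0 kcal/mol for the barrier in electronic energy above the complex of the two partners at M06-2X/def2-TZVP//B3LYP-D3(BJ)/def2-SVP in the gas phase came out 22.3 kcal/mol too low.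

Where is that energy spent? The electronic distortion energy of partner B at B3LYP-D3(BJ)/def2-SVP in the gas phase, 13.7 kcal/mol, is smaller than that of partner A, 55.6 kcal/mol. Set against this, the two distorted partners show an electronic interaction energy of 1.5 kcal/mol between the two distorted partners at the transition state at B3LYP-D3(BJ)/def2-SVP in the gas phase. Then the orbitals. The gap from the HOMO of partner A to the LUMO of partner B at B3LYP-D3(BJ)/def2-SVP, 8.0 eV, is larger than the gap from the HOMO of partner B to the LUMO of partner A at B3LYP-D3(BJ)/def2-SVP, 6.9 eV.

Next comes the movement of electrons between the two molecules. By bond order is meant the Wiberg bond order in the IAO basis, by charge the IAO charge, at B3LYP-D3(BJ)/def2-SVP. Partner A has taken up 0.21 e of charge at the transition state, and partner B has given up 0.21 e of charge at the transition state. Among the atoms, the calculation has C2 with a charge of -0.27 e at the reactant end of the path and C2 with a charge of -0.08 e at the transition state.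

How far has each bond come at the top of the climb? The calculation has C1-C8 with a bond order of 0.64, C9-C1 with a bond order of 0.50 and C9-C2 with a bond order of 0.23. The alkyne bond stands with C8-C2 with a bond order of 2.13. Put as progress, C1-C8 has made 63% of its change in bond order, and C9-C1 has made 48% of its change in bond order. C9-C2 has made 22% of its change in bond order. Along the path C1-C8 changes before C9-C2, and along the path the bonds change in one stage. Of the stretching of the three forming and breaking bonds in the imaginary mode, C9-C1 makes up 59%. On average the three forming and breaking bonds stand at 44% of their change in bond order at the transition state. The blind forecast that the transition state would be central holds: the saddle point is central.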